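`CC(C)C[C:7]1=[CH:2][CH2:4][S:1](=O)(=O)[CH2:10][CH:6]=[CH:8]1`

The two bonds that have to break are C4-S1 and C10-S1 in this reaction: `CC(C)C[C:7]1=[CH:2][CH2:4][S:1](=O)(=O)[CH2:10][CH:6]=[CH:8]1>>CC(C)C/[C:7]([CH:2]=[CH2:4])=[CH:8]/[CH:6]=[CH2:10].O=[S:1]=O`. As drawn, from left to right, this step is a cheletropic loss of sulfur dioxide from a 2,7-dihydrothiepine 1,1-dioxide to a hexa-1,3,5-triene whose middle double bond is cis along the chain. The reactant `CC(C)C[C:7]1=[CH:2][CH2:4][S:1](=O)(=O)[CH2:10][CH:6]=[CH:8]1` is a seven-membered ring of six carbons and one sulfur, and S1 carries two oxygens. Going round from S1, the ring runs through the methylene carbon C4, then C2 and C7, joined by a double bond, then C8 and C6, joined by a second double bond, then the methylene carbon C10 and back to S1. C2, C6 and C8 each bear one hydrogen. C7 bears no hydrogen; its substituent is an isobutyl group. S1 leaves with its two oxygens as sulfur dioxide, `O=S=O`. C4-C2 rises to a double bond, as do C7-C8 and C6-C10. C2-C7 drops to a single bond, and C8-C6 drops to a single bond as well. The open chain `[CH2:10]=[CH:6]/[CH:8]=[C:7](\[CH:2]=[CH2:4])CC(C)C` has C4 and C10 as its two methylene ends, and C7 now bears a vinyl group, made up of C2 and C4, beside the isobutyl group.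

Electronic energies in the gas phase, barriers from the reactant at its lowest located minimum; both levels on geometries from B3LYP-D3(BJ)/def2-SVP. From B3LYP/def2-SVP to B3LYP-D3(BJ)/def2-SVP this step's barrier goes from 17.6 kcal/mol to 20.8 kcal/mol: by +3.2 kcal/mol. In its class 137 steps are computed alike, median move +1.6 kcal/mol; eight of ten moves range from +0.9 kcal/mol to +1.8 kcal/mol: this step lies over the upper end of that span. The rule to carry over to a next step of this class computed alike: barrier at B3LYP/def2-SVP plus the class's median gives the barrier at B3LYP-D3(BJ)/def2-SVP, within 0.7 kcal/mol for eight of ten or more of the steps counted. With no median added, this step's two barriers, 17.6 kcal/mol and 20.8 kcal/mol, are 3.2 kcal/mol apart; the class's median added gives a sum of 19.2 kcal/mol, 1.6 kcal/mol away: outside the allowance. The 137 steps counted include this step. With the geometries unchanged, a better level, ωB97M-V/def2-TZVP, gives this step a barrier of 37.1 kcal/mol.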